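Which groups sit on the reacting atoms of `CC[S:3]C.Fc1ccc([C:7](=[O:8])[O:2][OH:4])cc1>>CC[S@:3](C)=[O:4].Fc1ccc([C:7]([OH:8])=[O:2])cc1`?

The step drawn here, read from left to right, is an oxidation of a sulfide or thiophene at sulfur by a peracid.

In `CC[S:3]C`, S3 carries an ethyl group and a methyl group through two single bonds, and no oxygen is bonded to it. In `[O:8]=[C:7]([O:2][OH:4])c1ccc(F)cc1`, a six-membered benzene ring bears fluorine on one carbon and, para to it, C7. C7 has a double bond to O8 and a single bond to O2. O2 is bonded to O4, and O4 bears H4, so the chain runs from the ring through C7, O2 and O4 to H4.

Which oxygen is bonded to sulfur on the right-hand side? The labels name O4, the end atom of the peroxide chain, and not O2 or O8. S3-O4 forms. O4-O2 breaks, and with it the peroxide link is lost.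

Where is the hydrogen drawn on the right-hand side? O4-H4 breaks and H4-O8 forms. The former H4 now stands on O8, the oxygen drawn with a double bond to C7 in `O=C(OO)c1ccc(F)cc1`.

What happens at C7 itself? O2-C7 rises to a double bond, and C7-O8 drops to a single bond. The two oxygens on C7 have exchanged their roles, and C7 keeps its bond to the ring.

What is new in the products? The sulfoxide `CC[S@:3](C)=[O:4]` has a third group on sulfur, the oxygen, and is drawn with one definite configuration at S3. The carboxylic acid `O=C(O)c1ccc(F)cc1` has a carboxyl group in place of the peroxy acid group, with the ring and its fluorine as they were.

Both barriers count from the separated molecules, at B3LYP-D3(BJ)/def2-SVP, with geometries and harmonic frequencies of that level, as ideal gases at 298.15 K and 1 atm each; in this class two molecules meet at the saddle point. The Gibbs free energy of activation is the electronic barrier plus the changes in zero-point energy and thermal enthalpy, plus the entropy term, which is minus the temperature times the change in entropy. This reaction's barrier: 2.7 kcal/mol in electronic energy, 13.7 kcal/mol in free energy; the correction is +11.0 kcal/mol. Two molecules become one unit at the saddle point, so free motion turns into vibration: the entropy term alone comes to +11.1 kcal/mol. 69 reactions of the class are counted: their median correction is +10.5 kcal/mol, and four of five run from +9.8 kcal/mol to +11.9 kcal/mol; here it lies inside that range. Adding 10.5 kcal/mol to the electronic barrier of each of these reactions gave the one in free energy to within 1.4 kcal/mol in at least four cases in five: the margin to keep. 2.7 kcal/mol plus 10.5 kcal/mol makes 13.2 kcal/mol; computed: 13.7 kcal/mol; the gap, 0.5 kcal/mol, lies inside the margin.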